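What happens when this ketene meets the trifluoromethyl ketone, and how high is the climb?

Let us start from the drawing: `C[C:5](=[O:10])[C:7](c1ccncc1)=[C:1]=[O:3].C[C:6](C(F)(F)F)=[O:2]>>C[C:5]1=[C:7](c2ccncc2)[C:1](=[O:3])[O:2][C@@:6](C)(C(F)(F)F)[O:10]1`. C1 is the central ketene carbon, double-bonded to O3 and to C7. C7 carries the pyridyl ring and is joined to C5, and C5 carries a methyl group and the carbonyl oxygen O10. In the partner, C6 carries a methyl group, a trifluoromethyl group and the carbonyl oxygen O2. Two bonds form, O10-C6 and C1-O2. C5-C7 rises to a double bond, while O10-C5, C7-C1 and C6-O2 each drop to a single bond. The product as drawn holds a six-membered ring.

The step drawn here, read from left to right, is a [4+2] cycloaddition of an alpha-oxoketene with a carbonyl compound to a 1,3-dioxin-4-one.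

From the structures one would expect C1 to be strongly electrophilic, and O2 should be the natural nucleophile. The forecaster reasoned that the trifluoromethyl group would make C6 unusually electrophilic. It expected O10 to close onto C6 easily once charge had shifted onto O10. The forecaster concluded that C1-O2 would change before O10-C6. It pictured a single passage with one saddle, since the ring should close as soon as the acetal carbon was reached. The forecaster thought the transition state would be central, with the first bond partly formed and the second only begun. The ketene would have to lose its cumulene and the ketone would have to pyramidalize, and the forecaster judged the height of the barrier from those costs.

Take the calculation next: unless something else is named, an energy here is an electronic energy at B3LYP-D3(BJ)/def2-SVP in the gas phase, and a barrier is counted from the complex of the two partners. Bond orders are Wiberg bond orders in the IAO basis.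

Keep your eye on the pairs O10 and C6, C1 and O2. At 1% of the stretch of the path in which the bonds change the electronic energy at B3LYP-D3(BJ)/def2-SVP in the gas phase is 8.7 kcal/mol above the complex of the two partners, with O10-C6 at 2.38 Å (bond order 0.06), C1-O2 at 2.45 Å (0.05).

Where does the transition state lie? The transition state comes at 39% of the stretch of the path in which the bonds change. The blind forecast that the transition state would be central does not hold: judged by how far the bond changes have come, the transition state is early.

How high is that saddle point? The calculation finds a barrier in electronic energy above the complex of the two partners at B3LYP-D3(BJ)/def2-SVP in the gas phase that comes to 11.1 kcal/mol. Beside it stands a barrier in electronic energy above the complex of the two partners at ωB97M-V/def2-TZVP//B3LYP-D3(BJ)/def2-SVP in the gas phase that comes to 13.3 kcal/mol. On the height, the blind forecast of 12.0 kcal/mol for the barrier in electronic energy above the complex of the two partners at B3LYP-D3(BJ)/def2-SVP in the gas phase came out 0.9 kcal/mol too high, which counts as a hit.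

Do O10-C6 and C1-O2 change together or one after the other? The blind forecast that C1-O2 would change before O10-C6 along the path does not hold: along the path O10-C6 and C1-O2 change together. Bond by bond, O10-C6 reaches half of its change at 60% of the stretch of the path in which the bonds change, and C1-O2 reaches half of its change at 61% of that stretch. The blind forecast that the path would run in one stage holds: along the path the bonds change in one stage.

Now return to O10-C6 and C1-O2 once more. At 99% of the stretch of the path in which the bonds change the electronic energy at B3LYP-D3(BJ)/def2-SVP in the gas phase is 15.5 kcal/mol below the complex of the two partners, with O10-C6 at 1.44 Å (bond order 0.88), C1-O2 at 1.42 Å (0.91).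

The point at 99% of that stretch is not the path's end: its energy stands 7.4 kcal/mol above the minimum at the product end of the path. The calculation gives the whole step a reaction energy in electronic energy between the minima at the two ends of the path at B3LYP-D3(BJ)/def2-SVP in the gas phase that comes to -22.9 kcal/mol.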